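In `C[n:2]1[n:7][n:8][c:1](-c2ccccc2Br)[n:9]1>>C[N-:2][N+:9]#[C:1]c1ccccc1Br.[N:7]#[N:8]`, the bonds at stake are C1-N8 and N2-N7: both break, and no new connection between two atoms is made. One molecule gives two. The reactant is built around a five-membered ring of four nitrogens and one carbon, which runs from N2 through N7, N8, C1 and N9 back to N2, and both breaking bonds lie in this ring. N2 carries a methyl group. C1 carries a phenyl ring with a bromine atom on a carbon ortho to C1. N9 stands between C1 and N2 and carries no substituent. The drawing of the reactant shows no formal charge. Cutting the two bonds releases N7 and N8 as a unit, a molecule of dinitrogen in which N7-N8 is a triple bond. The other product is an open chain with no five-membered ring left: C1-N9 is drawn there as a triple bond, N9 bears a formal positive charge, and N2 bears a formal negative charge.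

The numbers of 35 reactions of our own computing, each, as drawn, a loss of dinitrogen from a 2-substituted tetrazole to a nitrile imine, stand together on a card (a summary in numbers, counted over reactions of one class) of this reaction's class; without exception they start from a 2-methyl-5-phenyltetrazole with a group in the ortho position. The setting: electronic energy, ωB97M-V/def2-TZVP//B3LYP-D3(BJ)/def2-SVP, the gas phase; a barrier is measured from the minimum at the reactant end of the path. The card's median barrier is 50.4 kcal/mol, and eight of ten of its barriers lie between 49.3 kcal/mol and 51.1 kcal/mol. As an estimate for a member left out, the median of the others has a mean absolute error of 0.6 kcal/mol; for 100% of the members it lies within two kcal/mol. Left out in its turn, this reaction is given 50.4 kcal/mol. The barrier that the calculation finds for this reaction is 49.7 kcal/mol. That lies inside the span of the card's middle eight tenths. The estimate stands 0.7 kcal/mol too high, which is about as large as the 0.6 kcal/mol that the card errs by on the mean. At the saddle point, for C1-N8 eight of ten of the card's reactions have 1.79 Å to 1.83 Å, the card estimates 1.81 Å, and the calculation gives 1.81 Å; for N2-N7 eight of ten of the card's reactions have 2.10 Å to 2.16 Å, the card estimates 2.13 Å, and the calculation gives 2.13 Å.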